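Question: for the addition of methane `[CH4:4]` to `[H]/N=C(/C)[N:5]=[C:1]=C`, giving `[H]/N=C(/C)NC(=C)C`, what did a reader of the bare structures foresee for the barrier and the saddle point, and what does the calculation give?

The forecaster thought at once of a four-centre addition in which the carbon-hydrogen bond of methane adds to the nitrogen-carbon double bond of the cumulene. The forecaster reasoned that C1 would take the new bond from the methane carbon C4, and that N5 would be the basic site taking up H4. The forecaster argued that the cost should be set by methane, since its bond to hydrogen was thought to be strong, unpolarised and lacking any activating neighbour. The forecaster pictured a four-membered ring that would be poorly aligned with the orbitals of the cumulene. The barrier was therefore expected to be very high. The product was expected to lie below the reactants, but the forecaster judged that so large a barrier would keep the transition state distant from both sides. The forecaster concluded that the transition state would be central. The hydrogen was expected to sit roughly between C4 and N5. The forecaster reasoned that the carbon would approach later than the hydrogen leaves, so the forming carbon-carbon bond was expected to be still long.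

Now the structures as drawn. The labelled reaction is `[H]/N=C(/C)[N:5]=[C:1]=C.[CH4:4]>>[H]/N=C(/C)[NH:5][C:1](=C)[CH3:4]`. C4-C1 forms, N5-H4 forms and C4-H4 breaks. N5-C1 drops to a single bond. The reacting atoms C1, C4, H4 and N5 make a ring of four atoms at the transition state, and the product side is one molecule.

On the geometry, the calculation gives 1.85 Å for C4-C1 and 1.46 Å for N5-H4 and 1.27 Å for C4-H4 at the transition state. For what follows, bond orders are Wiberg bond orders in the IAO basis and charges are IAO charges, at B3LYP-D3(BJ)/def2-SVP on the data set's geometries. The calculation gives a bond order of 0.56 for C4-C1 at the transition state, a bond order of 0.24 for N5-H4 and a bond order of 0.38 for C4-H4. The bond within the cumulene shows a bond order of 1.35 for N5-C1. On how far each has come: C4-C1 stands at 55% of its change in bond order, and N5-H4 stands at 26% of its change in bond order. For the breaking bond, C4-H4 stands at 61% of its change in bond order. Over the set, the three forming and breaking bonds have made 47% of their change in bond order on average. The charges in the ring come out as -0.54 e on C4 and 0.36 e on H4. The other two ring atoms carry -0.44 e on N5 and 0.22 e on C1.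

The energies come next, and their convention is this: the level is B3LYP-D3/TZVP in the gas phase and the energies are given in electronic energy, unless something else is named; a barrier is counted from the separate reactants, each as the data set optimised it on its own. Bond orders and charges are ours, at B3LYP-D3(BJ)/def2-SVP on the geometries of the RGD1 data set; the energies are that set's own, at B3LYP-D3/TZVP; the set assigned the saddle point to this reaction with a trained classifier, and it reports no path followed from it at a DFT level. For the forward direction the calculation gives a barrier in electronic energy at B3LYP-D3/TZVP in the gas phase (above the separate reactants, each as the data set optimised it on its own) that comes to 78.0 kcal/mol. Between the two sides it gives a -26.4 kcal/mol reaction energy in electronic energy at B3LYP-D3/TZVP in the gas phase (between the molecules of the two sides, each as the data set optimised it on its own). For the back reaction it gives a 104.4 kcal/mol reverse barrier in electronic energy at B3LYP-D3/TZVP in the gas phase (above the product as the data set optimised it on its own).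

The verdicts, item by item. On the barrier: the blind forecast of 65.0 kcal/mol for the barrier in electronic energy at B3LYP-D3/TZVP in the gas phase (above the separate reactants, each as the data set optimised it on its own) came out 13.0 kcal/mol too low. On the position of the saddle point: the blind forecast that the transition state would be central holds: the transition state is central. On the new carbon-carbon bond: the blind forecast of 2.20 Å for C4-C1 at the transition state came out 0.35 Å too long. On the new bond from nitrogen to hydrogen: the forecast of 1.35 Å for N5-H4 came out 0.11 Å too short, which counts as a hit.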